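We start at the reactant end of the path and write the reaction out on the board: `CCC[c:4]1nc[cH:6][n:3][n:5]1.C1CC1[C:9]#[CH:1]>>CCC[c:4]1nc[cH:6][c:9](C2CC2)[cH:1]1.[N:3]#[N:5]`. The ring on the left has six members, three of them nitrogen, and it carries a propyl group. That group stands on C4. N5 is bonded to C4 and to N3, and N3 is bonded to C6. The ring nitrogen and the ring carbon between C4 and C6 carry no label and stay bonded as drawn. The alkyne has a cyclopropyl group on C9 and a hydrogen on C1. Comparing the two sides, we see that two bonds form, C4-C1 and C6-C9, and that two break, C4-N5 and N3-C6. N3 and N5 leave as dinitrogen. The new ring on the right again has six members, one of them nitrogen, and it holds both the propyl and the cyclopropyl group. In that ring C1 stands between C4 and C9, and C9 stands between C1 and C6.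

As drawn, from left to right, this step is a Diels-Alder reaction of a triazine or pyridazine with an alkyne in which dinitrogen leaves in the same kinetic step. From the saddle point the path followed at this level leads down to the aromatic ring and dinitrogen and passes the bicyclic adduct's geometry without stopping at a minimum.

From here we walk the path from the reactant end, with two matters open on the board: where the transition state lies, and in what sequence the bonds change. Two conventions come next. The level is B3LYP-D3(BJ)/def2-SVP in the gas phase, the energies are given in electronic energy and a barrier is counted from the complex of the two partners, unless something else is named. By bond order is meant the Wiberg bond order in the IAO basis, by charge the IAO charge.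

We look at the alkyne carbons C1 and C9 and at the ring atoms C4, C6, N3 and N5: once 1% of the stretch of the path in which the bonds change lies behind, the electronic energy at B3LYP-D3(BJ)/def2-SVP in the gas phase has come to 17.6 kcal/mol above the complex of the two partners; C4-C1 measures 2.43 Å (bond order 0.10), C6-C9 measures 2.58 Å (0.07), C4-N5 measures 1.35 Å (1.36), N3-C6 measures 1.34 Å (1.43).

Where does the transition state lie? The transition state lies at 15% of the stretch of the path in which the bonds change. How high is the climb to it? The calculation gives a 26.1 kcal/mol barrier in electronic energy above the complex of the two partners at B3LYP-D3(BJ)/def2-SVP in the gas phase. Beside it stands a 27.8 kcal/mol barrier in electronic energy above the complex of the two partners at ωB97M-V/def2-TZVP//B3LYP-D3(BJ)/def2-SVP in the gas phase. How far have the bond changes come there? Judged by how far the bond changes have come at the transition state, 20% on average (under 40% early, over 60% late), the transition state is early; the per cent of the stretch says where it lies on the way, which is another measure.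

Do the bonds change together or one after the other? Along the path C4-C1 and C6-C9 change together. On the breaking side, along the path C4-C1 changes before C4-N5, and along the path C4-C1 changes before N3-C6. For C6-C9, along the path C4-N5 lags behind C6-C9, and along the path C6-C9 changes before N3-C6. At what point of the stretch is each bond half changed? C4-C1 is half changed at 25% of the stretch of the path in which the bonds change, and C6-C9 is half changed at 28% of that stretch. C4-N5 is half changed at 68% of that stretch, and N3-C6 is half changed at 69% of that stretch. The path runs in two stages through a single transition state, with no minimum between them.

Back at C4 and C6, we read the same four bonds once more: once 98% of the stretch of the path in which the bonds change lies behind, the electronic energy at B3LYP-D3(BJ)/def2-SVP in the gas phase has come to 65.6 kcal/mol below the complex of the two partners; C4-C1 measures 1.42 Å (bond order 1.31), C6-C9 measures 1.41 Å (1.32), C4-N5 measures 2.34 Å (0.07), N3-C6 measures 2.38 Å (0.07).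

The point at 98% of that stretch is not the path's end: its energy stands 29.0 kcal/mol above the minimum at the product end of the path. Last comes a reaction energy that comes to -94.6 kcal/mol in electronic energy between the minima at the two ends of the path at B3LYP-D3(BJ)/def2-SVP in the gas phase.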